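I read the structures as drawn. The isobutyl member is `CC(C)C/[C:9](=[CH:3]/[O:4][C:2](C)=O)[C:8](C)=[O:1]`, and the phenoxy member is `C[C:2](=O)[O:4]/[CH:3]=[C:9](/Oc1ccccc1)[C:8](C)=[O:1]`. In both, C3 carries one hydrogen and the oxygen O4. O4 carries the acetyl carbon C2. C3 is doubly bonded to C9. C9 is singly bonded to the ketone carbon C8, and C8 carries a methyl group and the carbonyl oxygen O1. The step is drawn as `CC(C)C/[C:9](=[CH:3]/[O:4][C:2](C)=O)[C:8](C)=[O:1]>>CC(C)C/[C:9]([CH:3]=[O:4])=[C:8](\C)[O:1][C:2](C)=O`. C2 moves across from O4 to O1. O1-C2 forms and O4-C2 breaks. C3-O4 rises to a double bond, and so does C8-C9. O1-C8 drops to a single bond, and so does C9-C3. The phenoxy member is drawn with the same changes.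

Now the one change. The group on C9 is isobutyl in one member and phenoxy in the other. I place it exactly. C9 gains no new neighbour and loses none, yet both of its bonds in the chain change order. C9 sits two bonds from O1 and two bonds from O4.

What should this group do? The forecaster reasoned that the chain from O4 to O1 would behave like an enolate at the transition state. It thought that C9 would carry a real share of negative charge. It reasoned that an isobutyl group would do nothing to soothe that charge. It argued that the phenoxy oxygen would stabilize that charge by induction. It thought that this oxygen would also stabilize the reactant by donating into the C9-C3 double bond. The forecaster judged that the effect on the transition state would outweigh that. The forecaster concluded that the phenoxy member would have the lower barrier. The forecaster guessed a size for the gap as well.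

Energies are given in electronic energy at ωB97M-V/def2-TZVP//B3LYP-D3(BJ)/def2-SVP in the gas phase, unless something else is named, and a barrier is counted from the reactant at its lowest located minimum. On the direction: the blind forecast that the phenoxy member would have the lower barrier holds: the barrier in electronic energy above the reactant at its lowest located minimum at ωB97M-V/def2-TZVP//B3LYP-D3(BJ)/def2-SVP in the gas phase for the phenoxy member, 17.2 kcal/mol, is lower than that for the isobutyl member, 18.6 kcal/mol. The blind forecast of 2.0 kcal/mol for the gap by which the phenoxy member would lie below the other, both barriers taken in electronic energy above the reactant at its lowest located minimum at ωB97M-V/def2-TZVP//B3LYP-D3(BJ)/def2-SVP in the gas phase, came out 0.6 kcal/mol too large, which counts as a hit.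

I set the plain difference down. Between the two members, the barrier in electronic energy above the reactant at its lowest located minimum at ωB97M-V/def2-TZVP//B3LYP-D3(BJ)/def2-SVP in the gas phase of the phenoxy member lies 1.4 kcal/mol below that of the isobutyl member.

Now I look at each transition state. C2 is the atom in motion, so I go to its two bonds. I take the bond that forms. The optimised structures show O1-C2 at 1.72 Å at the transition state of the isobutyl member and O1-C2 at 1.75 Å at the transition state of the phenoxy member. I take the bond that breaks. The calculation has O4-C2 at 1.74 Å at the transition state of the isobutyl member and O4-C2 at 1.77 Å at the transition state of the phenoxy member.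

By bond order is meant the Wiberg bond order in the IAO basis, at B3LYP-D3(BJ)/def2-SVP. How far have these two bonds come, and how evenly? The two members are about the same in the mean share of their change in bond order that the two forming and breaking bonds have made and the synchronicity, all at the transition state. Where on the path does each saddle point stand? The transition state is central in both members.

Now the end of the step. The product is `CC(=O)O/C(C)=C(\C=O)CC(C)C` for isobutyl and `CC(=O)O/C(C)=C(\C=O)Oc1ccccc1` for phenoxy. The reaction energy in electronic energy between the separate, relaxed molecules of the two sides at ωB97M-V/def2-TZVP//B3LYP-D3(BJ)/def2-SVP in the gas phase for the phenoxy member, 0.4 kcal/mol, is lower than that for the isobutyl member, 3.5 kcal/mol.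

I check one last pair of barriers. The barrier in electronic energy above the reactant at its lowest located minimum at B3LYP-D3(BJ)/def2-SVP in the gas phase for the phenoxy member, 14.6 kcal/mol, is lower than that for the isobutyl member, 16.6 kcal/mol.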